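Which number do I quote as the barrier of this step, when several are around?

Start with the step as drawn: `COC(=O)C[C:3]1([O:6][C:8](SC)=[S:2])CC[CH2:5]1>>COC(=O)C[C:3]1=[CH:5]CC1.CS[C:8](=[O:6])[SH:2]`. C3 is a ring carbon of a four-membered ring. It carries the oxygen O6 and a side chain that ends in a methyl ester group. C5 is the next ring carbon and bears H5. O6 is bonded to C8, and C8 carries a methylthio group and the double bond to S2. The step drawn here, read from left to right, is a Chugaev elimination.

Now read the changes off the drawing. H5-S2 forms, H5-C5 breaks and C3-O6 breaks. C5-C3 rises to a double bond, O6-C8 rises to a double bond, and C8-S2 drops to a single bond. At the transition state the reacting atoms form a ring of six atoms.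

What would one expect from these structures alone? The forecaster reasoned that the tertiary carbon C3 should lower the climb. It expected the double bond inside the four-membered ring to raise the climb again. For the energy balance, the forecaster reasoned that the new carbonyl and the new carbon-carbon double bond should roughly pay for the carbon-oxygen and carbon-hydrogen bonds lost. It expected the ring to tip that balance uphill.

Now to numbers, and a convention comes first. What follows is electronic energy at ωB97M-V/def2-TZVP on geometries from B3LYP-D3(BJ)/def2-SVP in the gas phase, with each barrier counted from the reactant at its lowest located minimum, wherever nothing else is named. The calculation finds a barrier of 37.9 kcal/mol in electronic energy above the reactant at its lowest located minimum at ωB97M-V/def2-TZVP//B3LYP-D3(BJ)/def2-SVP in the gas phase. The blind forecast of 36.0 kcal/mol for the barrier in electronic energy above the reactant at its lowest located minimum at ωB97M-V/def2-TZVP//B3LYP-D3(BJ)/def2-SVP in the gas phase lies 1.9 kcal/mol under the calculated value and counts as a hit.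

Where does the count begin? The path itself offers a second zero, and there the climb comes out as a barrier of 34.5 kcal/mol in electronic energy above the minimum at the reactant end of the path at ωB97M-V/def2-TZVP//B3LYP-D3(BJ)/def2-SVP in the gas phase.

What about the level? Keep the geometries and change the method behind the energy. The barrier in electronic energy above the reactant at its lowest located minimum in the gas phase, always with the saddle point and the minima on both sides as optimised at B3LYP-D3(BJ)/def2-SVP, comes to 29.4 kcal/mol at B3LYP-D3(BJ)/def2-SVP, 30.7 kcal/mol at B3LYP-D3(BJ)/6-31G(d), 38.0 kcal/mol at M06-2X/6-311+G(d,p), 36.4 kcal/mol at ωB97X-D/def2-SVP and 37.9 kcal/mol at ωB97M-V/def2-TZVP. Then go one level at a time. From B3LYP-D3(BJ)/def2-SVP to B3LYP-D3(BJ)/6-31G(d)//B3LYP-D3(BJ)/def2-SVP the barrier, counted from the reactant at its lowest located minimum, rises by 1.3 kcal/mol; both barriers are in electronic energy in the gas phase. Next, from B3LYP-D3(BJ)/def2-SVP to M06-2X/6-311+G(d,p)//B3LYP-D3(BJ)/def2-SVP the barrier, counted from the reactant at its lowest located minimum, rises by 8.6 kcal/mol; both barriers are in electronic energy in the gas phase. Likewise, from B3LYP-D3(BJ)/def2-SVP to ωB97X-D/def2-SVP//B3LYP-D3(BJ)/def2-SVP the barrier, counted from the reactant at its lowest located minimum, rises by 7.0 kcal/mol; both barriers are in electronic energy in the gas phase.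

And where does the step lead? The path ends with an 8.2 kcal/mol reaction energy in electronic energy between the minima at the two ends of the path at ωB97M-V/def2-TZVP//B3LYP-D3(BJ)/def2-SVP in the gas phase. The same two ends also give a 7.3 kcal/mol reaction energy in electronic energy between the minima at the two ends of the path at B3LYP-D3(BJ)/def2-SVP in the gas phase. Last comes an 18.3 kcal/mol reaction energy in electronic energy between the separate, relaxed molecules of the two sides at ωB97M-V/def2-TZVP//B3LYP-D3(BJ)/def2-SVP in the gas phase. The blind forecast of 3.0 kcal/mol for the reaction energy in electronic energy between the separate, relaxed molecules of the two sides at ωB97M-V/def2-TZVP//B3LYP-D3(BJ)/def2-SVP in the gas phase lies 15.3 kcal/mol under the calculated value.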